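What could the forecaster see? It had the structures, the bonds that change, the level and the medium. It had no number of the calculation in hand. The step as drawn is `COc1cccc([SiH2:8][CH2:1][C:5]#[N:2])c1>>COc1cccc([SiH2:8][N:2]=[C:5]=[CH2:1])c1`.

As drawn, from left to right, this step is a 1,3 shift of silicon from carbon to nitrogen in alpha-silyl nitriles.

What do the drawings say? On the left, silicon carries two hydrogens and a benzene ring with a methoxy group, and it is bonded to the methylene carbon C1. C1 is bonded to the nitrile carbon C5, which is triply bonded to N2. On the right, silicon stands on N2, and C1, C5 and N2 form a cumulated chain. The Si8-N2 bond forms and the Si8-C1 bond breaks. As drawn, C1-C5 rises to a double bond and C5-N2 drops to a double bond.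

How high should the barrier be? The forecaster reasoned that a silicon migration of this kind would not be facile in an unactivated system. It expected the nitrile to have to bend noticeably on the way. Both costs should appear in the barrier.

Where should the transition state lie? The forecaster thought a silicon-nitrogen bond stronger than a silicon-carbon bond, and it thought a ketenimine less stable than a nitrile. It concluded that the transition state should be central, with both silicon bonds stretched.

What lengths should the two silicon bonds have there? Si8-C1 should be lengthened from its normal value. The forecaster reasoned that the smaller nitrogen and a strong incipient silicon-nitrogen interaction should keep Si8-N2 the shorter of the two.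

What kind of path is it? The path has a single stage, and its transition state has a single imaginary frequency of 411i cm-1.

How far does the old bond stretch? The calculation has Si8-C1 measuring 1.92 Å at the reactant end of the path, and then Si8-C1 measuring 2.39 Å at the transition state. The forecast of 2.25 Å for Si8-C1 came out 0.14 Å too short, which counts as a hit.

Now the new bond. The computed path ends with Si8-N2 measuring 1.76 Å at the product end of the path. The optimised transition state has Si8-N2 measuring 2.25 Å at the transition state. The forecast of 2.05 Å for Si8-N2 came out 0.20 Å too short.

What happens along the chain and on the atoms? Here the bond orders are of Wiberg's kind, in the IAO basis and the charges are IAO charges, at B3LYP-D3(BJ)/def2-SVP. The chain shows a bond order of 1.30 for C1-C5 at the transition state and a bond order of 2.35 for C5-N2. The reactant has Si8 with a charge of 0.81 e at the reactant end of the path and N2 with a charge of -0.25 e. The saddle structure has Si8 with a charge of 0.96 e at the transition state and N2 with a charge of -0.35 e.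

How far have the two silicon bonds come? Their values are a bond order of 0.23 for Si8-N2 and a bond order of 0.26 for Si8-C1. Si8-N2 has made 26% of its change in bond order, and Si8-C1 has made 72% of its change in bond order. The two forming and breaking bonds have made 49% of their change in bond order on average, with a synchronicity of 0.53 at the transition state. The blind forecast that the transition state would be central holds: the transition state is central.

What does the step cost? In what stands here, energies are given in electronic energy with zero-point energy at ωB97M-V/def2-TZVP//B3LYP-D3(BJ)/def2-SVP in the gas phase and a barrier is counted from the minimum at the reactant end of the path, unless something else is named. Between the two ends, the calculation places a reaction energy that comes to 8.8 kcal/mol between the minima at the two ends of the path, in electronic energy with zero-point energy at ωB97M-V/def2-TZVP//B3LYP-D3(BJ)/def2-SVP in the gas phase. The climb to the transition state is a barrier of 49.5 kcal/mol above the minimum at the reactant end of the path, in electronic energy with zero-point energy at ωB97M-V/def2-TZVP//B3LYP-D3(BJ)/def2-SVP in the gas phase. The blind forecast of 36.0 kcal/mol for the barrier in electronic energy with zero-point energy above the minimum at the reactant end of the path at ωB97M-V/def2-TZVP//B3LYP-D3(BJ)/def2-SVP in the gas phase came out 13.5 kcal/mol too low.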